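`C1CC1[C:3]#[CH:9].C[BH:5]C`

Two methyl groups on B5, a cyclopropyl ring on C3, a single hydrogen on C9: that's what sits at the reacting atoms in `C1CC1[C:3]#[CH:9].C[BH:5]C>>C[B:5](C)/[CH:9]=[CH:3]/C1CC1`. The first molecule is ethynylcyclopropane, a three-membered carbon ring carrying a carbon-carbon triple bond through C3, with C9 at the open end of that triple bond. The second is dimethylborane, a boron atom with two methyl groups and H5 as its only hydrogen. Neither molecule carries a formal charge. Boron attaches to the open end of the triple bond: C9-B5 forms. H5 leaves boron for the carbon that bears the ring: B5-H5 breaks and C3-H5 forms, in the same step. C9-C3 drops to a double bond. In the product, C9 bears the dimethylboryl group and one hydrogen, C3 bears the former H5 and the cyclopropyl ring, and boron has three carbons on it.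

This reaction's class has a card (a summary in numbers, counted over reactions of one class), which rests on 32 reactions of our own computing; each is, as drawn, a hydroboration of an alkyne by a free monomeric borane, boron and hydrogen adding to one side over four centres; all of them pair a terminal alkyne with dimethylborane, or methoxyethyne with catecholborane; where a reaction has more than one path, the card counts the one that forms the new stereogenic double bond in the (E) form. At ωB97M-V/def2-TZVP//B3LYP-D3(BJ)/def2-SVP in the gas phase, all energies are electronic; a barrier counts from the separated molecules. From 0.0 kcal/mol to 3.4 kcal/mol run the middle eight tenths of the card's barriers; the median of all is 1.6 kcal/mol. On its own members, one left out at a time, the card's estimate errs by 1.6 kcal/mol on the mean and stays within two kcal/mol for 84% of them. Without this reaction in the count the card's median, its estimate, is 1.6 kcal/mol. The barrier that the calculation finds for this reaction is 1.6 kcal/mol. Against the card's middle eight tenths this barrier lies inside the span. The estimate came out exactly right, to the tenth; the card's mean error is 1.6 kcal/mol. At the saddle point, for C9-B5 the card's middle eight tenths run from 1.74 Å to 1.82 Å, the card's estimate is 1.77 Å, the calculated length 1.74 Å; for C3-H5 the card's middle eight tenths run from 1.85 Å to 1.97 Å, the card's estimate is 1.87 Å, the calculated length 1.85 Å; for B5-H5 the card's middle eight tenths run from 1.23 Å to 1.25 Å, the card's estimate is 1.25 Å, the calculated length 1.25 Å.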